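How far along its path does the saddle point of this step lie, and where does that place the step among the others of its class?

In `CC/[CH:5]=[CH:6]/C(=[OH+])/[CH:9]=[CH:7]/C(F)(F)F>>CC[C@@H:5]1[CH+:6]C(O)=[CH:9][C@H:7]1C(F)(F)F`, an ethyl group sits on C5 and a trifluoromethyl group on C7, and each of these two carbons also carries one hydrogen. C5 is double-bonded to C6, and C7 is double-bonded to C9. C6 and C9 each carry one hydrogen, and both are bonded to one central, unlabelled carbon. That central carbon bears the oxygen, which is drawn doubly bonded and protonated, and the formal positive charge of the reactant stands on this oxygen. The reactant is a protonated ketone with two alkenyl arms, and the arms differ in the group at their outer carbon: ethyl on one, trifluoromethyl on the other.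

As drawn, from left to right, this step is a Nazarov cyclisation.

The new bond joins the outer carbons of the two arms: C5-C7 forms. One bond forms and none breaks. C5-C6 drops to a single bond, and C9-C7 drops to a single bond. The product is a five-membered carbocycle, and its ring runs from C5 through C6, the central carbon and C9 to C7, then closes back on C5. All three bonds named here lie in that ring. The central carbon now carries a neutral hydroxy group and is drawn with a double bond to C9. The formal positive charge stands on C6, a ring carbon with one hydrogen, placed between C5 and the hydroxy-bearing carbon. The ethyl group stays on C5, right beside the charged carbon. The trifluoromethyl group stays on C7, right beside C9. C5 and C7 are now stereocentres, each bonded to one hydrogen, to its own group and to two ring neighbours, and the product is drawn with a defined configuration at both. The atoms on the two sides are the same, and each side is a single cation: the step is an isomerisation of one molecule.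

A bond's progress is the share made of its change in Wiberg bond order from end to end of the path; the energies, electronic, in the gas phase, at B3LYP-D3(BJ)/def2-SVP, count from the minimum at the reactant end of the path. 20.4 kcal/mol is the barrier, +4.6 kcal/mol the reaction energy. The saddle point in numbers: C5-C7 2.04 Å (bond order 0.45). There the forming bond has come 45% of its way; in its class, 134 steps computed alike, the median is 40% and eight of ten lie between 33% and 50%: this step lies inside that span. Halved at the median of their reaction energies, -5.8 kcal/mol, these steps show a median of 36% at the saddle points of the half with the lower reaction energies and of 46% in the other half: in this class the bonds have come less far at the saddle points of the steps with the lower reaction energies; this step is of the half with the higher reaction energies. Three classes, computed alike and ordered by their median reaction energies, each with that median and, behind it, the median of how far the bonds have come at its saddle points: 112 steps of the kind an addition of a singlet carbene to an alkyne (a cyclopropene forms): -65.7 kcal/mol, 25%; 39 steps of the kind an uncatalysed four-centre hydrosilylation of carbon dioxide: -12.1 kcal/mol, 49%; this step's own class, 134 steps: -5.8 kcal/mol, 40%. Eight of ten or more of the steps of this step's class keep within 10 points of its median; allow for as much on a next step of the class; less far the lower that next step's reaction energy.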